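Question: for the step `CN(C)C(=O)[C@@H:4]([CH3:3])[S@@:8](C)=[O:2]>>CN(C)C(=O)[CH:4]=[CH2:3].C[S:8][OH:2]`, what is meant by the height of the barrier, and which numbers may be quoted for one and the same saddle point?

Answer. Begin with the bonds. H3-O2 forms, H3-C3 breaks and C4-S8 breaks, C3-C4 rises to a double bond, and S8-O2 drops to a single bond. In the reactant `CN(C)C(=O)[C@@H:4]([CH3:3])[S@@:8](C)=[O:2]` the carbon C4 carries three groups besides its own hydrogen: the methyl group C3, the dimethylamide group and the sulfur S8. O2 is the oxygen on S8, and H3 is one of the hydrogens on C3. The hydrogen therefore passes from carbon to oxygen within one molecule, and two fragments leave: the alkene `C=CC(=O)N(C)C` and the sulfur fragment `CSO`. In the transition state, the amide carbonyl group is s-cis to the forming C3-C4 double bond.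

Two questions are open. From which minimum is the climb counted? And what does each level of theory give on the same geometries?

A convention comes before any energy: unless something else is named, an energy here is an electronic energy at ωB97M-V/def2-TZVP on geometries from B3LYP-D3(BJ)/def2-SVP in the gas phase, and a barrier is counted from the reactant at its lowest located minimum. Under that convention the saddle point stands for a 37.3 kcal/mol barrier in electronic energy above the reactant at its lowest located minimum at ωB97M-V/def2-TZVP//B3LYP-D3(BJ)/def2-SVP in the gas phase.

Now the starting point of the count. There is only one reacting molecule, yet the path that leads back from the saddle point ends in a minimum of its own. For this step the computed result is a 32.3 kcal/mol barrier in electronic energy above the minimum at the reactant end of the path at ωB97M-V/def2-TZVP//B3LYP-D3(BJ)/def2-SVP in the gas phase.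

Now the level of theory, with the geometries kept fixed. Set side by side, keeping the structures of the saddle point and of the minima on both sides as B3LYP-D3(BJ)/def2-SVP gave them, the barrier in electronic energy above the reactant at its lowest located minimum in the gas phase is 25.4 kcal/mol at B3LYP-D3(BJ)/def2-SVP, 27.9 kcal/mol at B3LYP/6-31G(d), 28.7 kcal/mol at B3LYP-D3(BJ)/6-31G(d), 30.7 kcal/mol at B3LYP-D3(BJ)/def2-TZVP and 37.3 kcal/mol at ωB97M-V/def2-TZVP.

The shifts against the level of the geometry come next, one at a time. In electronic energy in the gas phase, the change from B3LYP-D3(BJ)/def2-SVP to B3LYP/6-31G(d)//B3LYP-D3(BJ)/def2-SVP raises the barrier, counted from the reactant at its lowest located minimum, by 2.6 kcal/mol. In electronic energy in the gas phase, the change from B3LYP-D3(BJ)/def2-SVP to B3LYP-D3(BJ)/6-31G(d)//B3LYP-D3(BJ)/def2-SVP raises the barrier, counted from the reactant at its lowest located minimum, by 3.4 kcal/mol. In electronic energy in the gas phase, the change from B3LYP-D3(BJ)/def2-SVP to B3LYP-D3(BJ)/def2-TZVP//B3LYP-D3(BJ)/def2-SVP raises the barrier, counted from the reactant at its lowest located minimum, by 5.4 kcal/mol.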